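The same two molecules enter both channels. In `[H]/[N:2]=[CH:5]\O`, C5 carries a hydroxyl group and a double bond to N2. In `C/[CH:3]=[CH:1]\[NH2:8]`, C1 and C3 share a double bond, C3 carries a methyl group, and C1 carries an amino group whose nitrogen is N8, with H8 among its hydrogens. Each channel makes a new bond to C5. The fork lies in which end of the C1-C3 double bond supplies it, and in what becomes of H8.

Channel 1 is drawn as `[H]/[N:2]=[CH:5]\O.C/[CH:3]=[CH:1]\N>>C[CH:3]1[NH:2][CH:5](O)[CH:1]1N`. C1-C5 and C3-N2 are its two new bonds, and C1-C3 and C5-N2 each drop to a single bond. The product is one molecule with a ring of four atoms, in which the methyl group stands on C3, the hydroxyl group on C5 and the amino group on C1. The amino group keeps both its hydrogens.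

Channel 2 is drawn as `[H]/[N:2]=[CH:5]\O.C/[CH:3]=[CH:1]\[NH2:8]>>[H]/[N:8]=[CH:1]/[CH:3](C)[CH:5](O)[NH2:2]`. Here the other end of the double bond, C3, bonds to C5 in the new bond C3-C5. N8-H8 breaks and H8-N2 forms, C1-C3 and C5-N2 each drop to a single bond, and N8-C1 rises to a double bond. The product has no ring: C3 bears the methyl group, C5 bears the hydroxyl group and the amino group of N2, and C1 is double-bonded to N8. The two molecules are joined in it by C3-C5 alone. Channel 2 forms two bonds and breaks one; channel 1 forms two and breaks none.

What is open can be put in three questions. How far has each changing bond come at each saddle point? How high is each barrier? In what do the two saddle points differ?

For each forming or breaking bond the measure is the share of its change between reactant and product that it has made at the saddle point, and bond orders are Wiberg bond orders in the IAO basis, at B3LYP-D3(BJ)/def2-SVP on the data set's geometries.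

At the saddle point of channel 1 the reacting atoms form a ring of four atoms: C1, C5, N2 and C3. On the two new bonds, the calculation finds that C1-C5 has made 41% of its change in bond order at the transition state of channel 1, and that C3-N2 has made 38% of its change in bond order. On average the two forming bonds stand at 40% of their change in bond order.

At the saddle point of channel 2 the reacting atoms form a ring of six atoms: C1, C3, C5, N2, H8 and N8. On the carbon-carbon bond, C3-C5 has made 31% of its change in bond order at the transition state of channel 2. On the two bonds to H8, H8-N2 has made 65% of its change in bond order, and N8-H8 has made 67% of its change in bond order. On average the three forming and breaking bonds stand at 54% of their change in bond order.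

Now the energies of the two channels. The level is B3LYP-D3/TZVP in the gas phase and the energies are given in electronic energy, unless something else is named; a barrier is counted from the separate reactants, each as the data set optimised it on its own. The energies are the RGD1 data set's own, at B3LYP-D3/TZVP; the set assigned each saddle point to its reaction with a trained classifier and reports no path followed from any of them at a DFT level; bond orders and charges are ours, at B3LYP-D3(BJ)/def2-SVP on the data set's geometries. Channel 1 has a reaction energy of -1.3 kcal/mol in electronic energy at B3LYP-D3/TZVP in the gas phase (between the molecules of the two sides, each as the data set optimised it on its own) on channel 1. Channel 2 has a reaction energy of -13.8 kcal/mol in electronic energy at B3LYP-D3/TZVP in the gas phase (between the molecules of the two sides, each as the data set optimised it on its own) on channel 2.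

How high are the saddle points themselves? For the two channels, from channel 1 to channel 2 the barrier in electronic energy at B3LYP-D3/TZVP in the gas phase (above the separate reactants, each as the data set optimised it on its own) goes down by 43.2 kcal/mol, from 66.9 kcal/mol to 23.7 kcal/mol. Channel 2 has the lower barrier of the two channels told here.

In what do the two saddle points differ? How evenly do the changing bonds stand within each of them? The synchronicity at the transition state of channel 2, 0.78, is smaller than that at the transition state of channel 1, 0.97. Inside the ring of four atoms, C1-C5 and C3-N2 are about equally far along at the transition state of channel 1. Inside the ring of six atoms, H8-N2 is further along than C3-C5 at the transition state of channel 2, and N8-H8 is further along than C3-C5 at the transition state of channel 2. Between the two bonds to H8, N8-H8 and H8-N2 are about equally far along at the transition state of channel 2.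

Where does each saddle point stand between reactants and product? The transition state of channel 1 is early, and the transition state of channel 2 is central.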